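`C/[C:2]([CH3:5])=[C:4](\C)[N-:6][N+:7]#[C:1]c1ccc(C#N)cc1`

Bonds to make and break: H5-C1 forms and H5-C5 breaks, in `C/[C:2]([CH3:5])=[C:4](\C)[N-:6][N+:7]#[C:1]c1ccc(C#N)cc1>>C[C:2](=[CH2:5])/[C:4](C)=[N:6]\[N:7]=[CH:1]\c1ccc(C#N)cc1`.

The step drawn here, read from left to right, is a [1,6] shift of hydrogen from a methyl group, cis to the dipole on the far carbon of the vinyl group, to the nitrile carbon of an N-vinyl nitrile imine, giving an azine. This shift is one of two rival steps of this nitrile imine, and this calculation does not show it to beat the other, ring closure to a 4H-pyrazole.

Left side of the drawing: H5 sits on C5, and C5 is one of the two methyl carbons on C2. C2 is double-bonded to C4, which carries a methyl group and N6. N6 is bonded to N7, and N7 is triple-bonded to C1, which bears the benzene ring with its cyano group in the para position. Formal charges: minus on N6, plus on N7. C1 carries no hydrogen on this side.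

Right side of the drawing: the former H5 sits on C1, C5 is a methylene end on C2, and both formal charges are gone. Counting along the chain C5, C2, C4, N6, N7, C1 gives six atoms, with H5 leaving one end of it and arriving at the other. C5-C2 rises to a double bond, and C4-N6 rises to a double bond. C2-C4 drops to a single bond. N7-C1 is drawn triple on the left and double on the right.

What I want from the calculation is the height of the pass and its place on the path. Conventions for these notes come next. The setting, unless another is named: electronic energy, B3LYP-D3(BJ)/def2-SVP, the gas phase, with a barrier measured from the minimum at the reactant end of the path. The bond orders are of Wiberg's kind, in the IAO basis. The path runs in one stage.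

Atoms to watch on the way: H5, C5 and C1. 2% of the way along the stretch of the path in which the bonds change, the electronic energy at B3LYP-D3(BJ)/def2-SVP in the gas phase lies 10.5 kcal/mol above the minimum at the reactant end of the path; H5-C1 measures 2.02 Å (bond order 0.05), H5-C5 measures 1.11 Å (0.90).

How high is the pass? The climb comes to a barrier of 19.7 kcal/mol at B3LYP-D3(BJ)/def2-SVP in the gas phase, in electronic energy, above the minimum at the reactant end of the path. Keep beside it a barrier of 20.9 kcal/mol at ωB97M-V/def2-TZVP//B3LYP-D3(BJ)/def2-SVP in the gas phase, in electronic energy, above the minimum at the reactant end of the path.

Where does the transition state lie? The transition state lies at 49% of the stretch of the path in which the bonds change. Judged by how far the bond changes have come at the transition state, 44% on average (under 40% early, over 60% late), the transition state is central; the per cent of the stretch says where it lies on the way, which is another measure.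

Next stop on the path: H5 once more, between C1 and C5. 94% of the way along the stretch of the path in which the bonds change, the electronic energy at B3LYP-D3(BJ)/def2-SVP in the gas phase lies 3.1 kcal/mol above the minimum at the reactant end of the path; H5-C1 measures 1.10 Å (bond order 0.87), H5-C5 measures 1.98 Å (0.05).

The path goes on beyond the point at 94% of that stretch: the energy there is still 28.1 kcal/mol above the minimum at the product end of the path. Overall the calculation has a -25.0 kcal/mol reaction energy at B3LYP-D3(BJ)/def2-SVP in the gas phase, in electronic energy, between the minima at the two ends of the path. On the same geometries the more reliable ωB97M-V/def2-TZVP gives this step a reaction energy of -32.8 kcal/mol.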